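`C/[CH:6]=[CH:3]/[CH:2]=[CH2:9].N#C[C:8](C#N)=[CH2:4]`

What stays the same comes first: the partner `[CH2:4]=[C:8](C#N)C#N`, with a methylene end, C4, and a carbon, C8, that bears two cyano groups. The other molecule is in both cases a chain of four carbons, C9, C2, C3 and C6, with one double bond between C9 and C2 and another between C3 and C6. Drawn out, the two reactions are `C/[CH:6]=[CH:3]/[CH:2]=[CH2:9].N#C[C:8](C#N)=[CH2:4]>>C[C@H:6]1[CH:3]=[CH:2][CH2:9][C:8](C#N)(C#N)[CH2:4]1` for the methyl member and `O=[N+]([O-])/[CH:6]=[CH:3]/[CH:2]=[CH2:9].N#C[C:8](C#N)=[CH2:4]>>N#C[C:8]1(C#N)[CH2:9][CH:2]=[CH:3][C@@H:6]([N+](=O)[O-])[CH2:4]1` for the nitro member. In each, two bonds form, C9-C8 and C6-C4, C2-C3 rises to a double bond while C9-C2, C3-C6 and C4-C8 drop to single bonds, and a ring of six atoms closes.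

The one thing that differs is the group on C6: methyl in one reaction, nitro in the other. C6 is itself an atom that gains a bond, and the change therefore sits directly on a reacting atom. C9, at the other end of the chain, carries no group in either reaction.

A sceptic wants three things settled. Does the barrier respond to this change at all, and by how much? Does anything at the transition state differ between the two? And where does each step end?

Energies need a common footing: the level is ωB97M-V/def2-TZVP//B3LYP-D3(BJ)/def2-SVP in the gas phase, the energies are given in electronic energy and a barrier is counted from the separated molecules, unless something else is named. As for the barrier, going from the methyl member to the nitro member raises the barrier in electronic energy above the separated molecules at ωB97M-V/def2-TZVP//B3LYP-D3(BJ)/def2-SVP in the gas phase by 3.0 kcal/mol, from 13.9 kcal/mol to 16.9 kcal/mol.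

A gap in barriers says nothing yet about the structures at the top of the climb, and those have to be looked at one bond at a time. To judge how far a bond has come, a measure is needed: bond orders are Wiberg bond orders in the IAO basis, at B3LYP-D3(BJ)/def2-SVP. The bond that the change touches directly is C6-C4, on the atom that carries the group. Its counterpart, C9-C8, closes at the other end of the chain. Which of the two has come further in each member? At the transition state of the methyl member, C9-C8 is less advanced than C6-C4; at the transition state of the nitro member, C9-C8 is less advanced than C6-C4.

How far along the path do the two saddle points stand? The transition state is early in both members.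

That gives the ranking of the bonds inside each member, yet the sceptic still has to ask for the amounts. How much of its change has each forming bond made, and how evenly do the two bonds move? The two members are about the same in the mean share of their change in bond order that the two forming bonds have made, the share of its change in bond order that C9-C8 has made, the share of its change in bond order that C6-C4 has made and the synchronicity, all at the transition state.

Next comes the end of the step, the ring with its new double bond. The reaction energy in electronic energy between the separate, relaxed molecules of the two sides at ωB97M-V/def2-TZVP//B3LYP-D3(BJ)/def2-SVP in the gas phase for the nitro member, -44.8 kcal/mol, is higher than that for the methyl member, -46.4 kcal/mol.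

One doubt is left: how much does the gap in barriers hang on the method? For the level used for the geometries, the barrier in electronic energy above the separated molecules at B3LYP-D3(BJ)/def2-SVP in the gas phase for the nitro member, 10.5 kcal/mol, is higher than that for the methyl member, 7.8 kcal/mol.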